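`C[C:1]1=[CH:6]C[CH:7]=[CH:4]1.O=C/[CH:8]=[CH:2]/Cl`

Let us start with the bonds. C6-C8 forms and C7-C2 forms, and those are the only two new bonds that the drawn structures ask for. Within the five-membered ring of `C[C:1]1=[CH:6]C[CH:7]=[CH:4]1`, C6-C1 drops to a single bond and C4-C7 drops to a single bond, while C1-C4 rises to a double bond. In `O=C/[CH:8]=[CH:2]/Cl`, C8-C2 drops to a single bond. Who carries what? C1 bears the methyl group, C8 the aldehyde group and C2 the chlorine. The product is `C[C:1]1=[CH:4][C@H:7]2C[C@@H:6]1[C@@H:8](C=O)[C@@H:2]2Cl`, a bicycle in which the methylene group of the old ring bridges C6 and C7. At the saddle point the reacting atoms form a ring of six atoms, and the calculation has it as endo, with the aldehyde group s-cis to the C8-C2 double bond.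

Now you want to know how high the barrier is. But which barrier do you mean? One saddle point can be quoted with several numbers, and you have to say what you are quoting. Here is the convention for this hour: barriers are counted from the separated molecules; unless something else is named they are given in electronic energy, in the gas phase, at ωB97M-V/def2-TZVP//B3LYP-D3(BJ)/def2-SVP. For our step the calculation finds a barrier in electronic energy above the separated molecules at ωB97M-V/def2-TZVP//B3LYP-D3(BJ)/def2-SVP in the gas phase that comes to 12.2 kcal/mol.

What happens if you keep the geometries and change only the method? Side by side, with the saddle point and the minima on both sides kept as optimised at B3LYP-D3(BJ)/def2-SVP, the barrier in electronic energy above the separated molecules in the gas phase comes to 5.3 kcal/mol at B3LYP-D3(BJ)/def2-SVP, 10.5 kcal/mol at B3LYP-D3(BJ)/def2-TZVP, 8.9 kcal/mol at M06-2X/6-311+G(d,p) and 12.2 kcal/mol at ωB97M-V/def2-TZVP. You can read each one against the method that produced the geometry. For the change of basis alone, going from B3LYP-D3(BJ)/def2-SVP to B3LYP-D3(BJ)/def2-TZVP//B3LYP-D3(BJ)/def2-SVP, in electronic energy in the gas phase, raises the barrier, counted from the separated molecules, by 5.2 kcal/mol. For the change of functional, going from B3LYP-D3(BJ)/def2-SVP to M06-2X/6-311+G(d,p)//B3LYP-D3(BJ)/def2-SVP, in electronic energy in the gas phase, raises the barrier, counted from the separated molecules, by 3.6 kcal/mol.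

And what does a surrounding medium do to the same saddle point? Take toluene to begin with: going from the gas phase to a conductor-like polarizable continuum model of toluene at B3LYP-D3(BJ)/def2-SVP, in electronic energy, moves the barrier, counted from the separated molecules, by 0.6 kcal/mol, which counts as about the same. With the other description of that solvent, going from the gas phase to the SMD (solvation model based on density) continuum model of toluene at B3LYP-D3(BJ)/def2-SVP, in electronic energy, raises the barrier, counted from the separated molecules, by 1.6 kcal/mol. Then acetonitrile: going from the gas phase to a conductor-like polarizable continuum model of acetonitrile at B3LYP-D3(BJ)/def2-SVP, in electronic energy, raises the barrier, counted from the separated molecules, by 1.1 kcal/mol. Finally, going from the gas phase to the SMD (solvation model based on density) continuum model of acetonitrile at B3LYP-D3(BJ)/def2-SVP, in electronic energy, raises the barrier, counted from the separated molecules, by 1.9 kcal/mol.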